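`C=C/[CH:3]=[CH:8]\[CH:6]=[CH:5]/[CH2:9]C(F)F>>C=C[CH2:3]/[CH:8]=[CH:6]\[CH:5]=[CH:9]\C(F)F`

`C=C/[CH:3]=[CH:8]\[CH:6]=[CH:5]/[CH2:9]c1ccc(F)cc1>>C=C[CH2:3]/[CH:8]=[CH:6]\[CH:5]=[CH:9]\c1ccc(F)cc1`

As drawn, from left to right, either reaction is a [1,5]-sigmatropic hydrogen shift.

What stays the same in the difluoromethyl member and the 4-fluorophenyl member is the working part of the molecule. Each reactant is an open-chain conjugated triene: a vinyl group on C3, double bonds at C8-C3 and C5-C6, and a methylene carbon, C9, at the far end. C9 and C3 are the two ends of a five-carbon stretch, C9, C5, C6, C8, C3. The H9-C9 bond breaks and the H9-C3 bond forms, in the same step. C9-C5 and C6-C8 each rise to a double bond, while C5-C6 and C8-C3 each drop to a single bond.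

The one change is the group on C9. In the difluoromethyl member it is a single carbon bearing two fluorines and one hydrogen. In the 4-fluorophenyl member it is a benzene ring with fluorine on the ring carbon opposite the link to C9. Either way the group sits directly on an atom that loses a bond to hydrogen. Each product has a conjugated diene, with the group on its C9 end, and C3 as a methylene carbon between that diene and the vinyl group.

The barriers are given at B3LYP-D3(BJ)/def2-SVP, in the gas phase, all of them; two barriers that lie 1.0 kcal/mol or less apart count as too close to call; the geometries come from B3LYP-D3(BJ)/def2-SVP for both kinds of energy, the harmonic frequencies from the same level; a barrier means, for both members, the height above the reactant at its lowest located minimum; for the free energies every molecule counts as an ideal gas at 1 atm and 298.15 K.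

For the difluoromethyl member the barrier in electronic energy is 40.3 kcal/mol, for the 4-fluorophenyl member it is 35.9 kcal/mol; the gap is 4.4 kcal/mol, and the lower barrier is the 4-fluorophenyl member's.

The difluoromethyl member's barrier stands at 38.3 kcal/mol and the 4-fluorophenyl member's at 34.6 kcal/mol in free energy: the two lie 3.7 kcal/mol apart, and the 4-fluorophenyl member has the lower barrier.

Going from electronic energy to free energy, the barrier of the difluoromethyl member moves by -2.0 kcal/mol, that of the 4-fluorophenyl member by -1.3 kcal/mol: the gap (the 4-fluorophenyl member's barrier less the difluoromethyl member's) goes from -4.4 kcal/mol to -3.7 kcal/mol and so moves by 0.7 kcal/mol.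

Taking the counted pairs of the class together, 155 pairs of 114 reactions, 1.7 kcal/mol is the median size of a barrier's move and 0.3 kcal/mol that of a gap's; eight of ten gaps move by 0.7 kcal/mol or less; 61 of the pairs have a gap that is called in electronic energy: in free energy the order is kept in 56 of these, turned round in none and too close to call in 5; this pair is among those counted.

Where a further pair of the class comes in, the gap in electronic energy stands for the gap in free energy, give or take 0.7 kcal/mol in eight cases of ten; a single barrier is another matter: its median move, 1.7 kcal/mol, is at least twice the gap's, 0.3 kcal/mol; what is counted is what the change of the kind of energy does to a pair's gap, not the error of the harmonic treatment.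

This pair's own move of the gap, 0.7 kcal/mol, lies within the 0.7 kcal/mol that covers eight cases of ten; and the order stands: the lower barrier is the 4-fluorophenyl member's in electronic energy and in free energy.

How often such an estimate holds was counted on some computed cases of the class; for further cases it may hold less often.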